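How high is the barrier of this step? I turn to the drawing: `[Rh+2:3]<-1<-2<-3<-4([O:4]C(=[O:1])C(C)(C)C)(<-[n:6]5c6n(c(O)ccc6)c(cc5-c5ccc(c[cH:5]5)O)=O)<-[cH]5[cH-]4[cH]3[cH]2[cH]51>>[Rh+2:3]<-1<-2<-3<-4<-5(<-[O:4]=C([OH:1])C(C)(C)C)([c:5]6cc(O)ccc6-c6[n:6]5c5n(c(O)ccc5)c(c6)=O)<-[cH]5[cH]1[cH]4[cH-]3[cH]52`. A neural network potential named OrbMol v2 gave both energies and geometries. I read the metal first. In the starting complex Rh3 bears cyclopentadienyl and pivalate. The pivalate reaches the metal through O4, O1 is its other oxygen, and a tert-butyl group sits on its carboxylate carbon. N6 also sits on Rh3. That nitrogen belongs to a fused pair of rings that share a bridgehead nitrogen. A carbonyl group and a hydroxyl group flank the bridgehead. An aryl ring with its own hydroxyl group hangs on the carbon beside N6. C5 is the aryl carbon beside that attachment, and it carries H5. Now I want the atoms that move. The step is a metalation of an aromatic carbon by rhodium, with the proton passed to a bound carboxylate. By the drawing, Rh3-C5 and H5-O1 form, and C5-H5 breaks. At the end, a new ring runs through Rh3, C5, the attachment carbons and N6. The pivalate has become an acid, with the former H5 on O1, and it stays on the metal through O4.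

What does the drawing leave open? Where does C5 sit before the step begins? It is not drawn, but at the start C5 is in contact with Rh3. What charge does the whole carry? The whole holds one positive charge in all, and no counterion was included. What exactly is the start? The start is the form with one arm of the carboxylate free, and the cost of reaching it from the chelate is not counted.

Now the shape. How far does the metal reach for C5? At the start Rh3-C5 is 2.53 Å, at the saddle point 2.21 Å, at the end 2.02 Å. What do the angles at the metal do? At the saddle point the angle O4-Rh3-C5 comes to 102°. The angle N6-Rh3-C5 moves from 77° in the transition state to 79° at the end. Where is H5 along the way? C5-H5 moves from 1.09 Å at the start to 1.27 Å at the saddle point. H5-O1 is 1.40 Å in the transition state and 0.98 Å at the end. Along what line does it travel? The angle C5-H5-O1 is 163° in the transition state. What happens to the hold of the pivalate on the metal? Rh3-O4 is 2.02 Å at the start, 2.06 Å at the transition state and 2.14 Å at the end.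

Now the energies. OrbMol v2 aims to copy ωB97M-V/def2-TZVPD; a small network taught at this level on similar steps corrected its electronic energies. Zero-point energy is left out of the electronic energies, while a hydrogen moves in this step. The measure is gas-phase electronic energy, from the starting minimum. The step passes through a saddle point 4.1 kcal/mol above the start. The barrier is that of one starting conformer. The end lies 18.1 kcal/mol below the start.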